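`CS(=O)(=O)[N:1]=[N+:3]=[N-:7].CC/[CH:9]=[CH:4]/C`

Five atoms, one ring: N1, N3, N7, C9, C4. That ring is where the bonds change. I start there. The reaction as drawn is `CS(=O)(=O)[N:1]=[N+:3]=[N-:7].CC/[CH:9]=[CH:4]/C>>CC[C@@H:9]1[N:7]=[N:3][N:1](S(C)(=O)=O)[C@H:4]1C`. The step drawn here, read from left to right, is a 1,3-dipolar cycloaddition of an azide to an alkene.

Now the left side. N1 carries the methylsulfonyl group. N1, N3 and N7 make a chain of three nitrogens, with a plus charge on N3 and a minus charge on N7. N1 is double-bonded to N3. N3 is double-bonded to N7. In the other partner, C9 and C4 share the double bond. C9 bears an ethyl group. C4 bears a methyl group.

Now the right side. N1 is bonded to C4. N7 is bonded to C9. Those are the two new bonds: N1-C4 forms, and N7-C9 forms. I note which end goes where. N1, the nitrogen with the sulfonyl group, goes to C4, the carbon with the methyl group. N7, the terminal nitrogen, goes to C9, the carbon with the ethyl group. C4-C9 drops to a single bond. N1-N3 drops to a single bond. The product holds a five-membered ring. In it, N3 and N7 are joined by a double bond. The formal charges are gone. The sulfonyl group stays on N1. The ethyl and methyl groups stay on their carbons, outside the ring. Each of those two carbons keeps one hydrogen.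

That settles the drawing. I need my yardsticks before I walk the path. What follows is electronic energy at B3LYP-D3(BJ)/def2-SVP in the gas phase, with each barrier counted from the complex of the two partners, wherever nothing else is named. For the bonds, bond orders are Wiberg bond orders in the IAO basis.

I walk from the reactant end. I watch N1 and C4, then N7 and C9. At 25% of the stretch of the path in which the bonds change, the electronic energy at B3LYP-D3(BJ)/def2-SVP in the gas phase is 18.8 kcal/mol above the complex of the two partners, with N1-C4 at 2.38 Å (bond order 0.15), N7-C9 at 2.30 Å (0.20).

Where does the transition state lie? The transition state lies at 40% of the stretch of the path in which the bonds change.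

How high is that transition state? In the calculation, the step has a barrier that comes to 20.3 kcal/mol in electronic energy above the complex of the two partners at B3LYP-D3(BJ)/def2-SVP in the gas phase. Computed a second way, the step has a barrier that comes to 23.8 kcal/mol in electronic energy above the complex of the two partners at ωB97M-V/def2-TZVP//B3LYP-D3(BJ)/def2-SVP in the gas phase.

How far have the two forming bonds come at that saddle point? At the transition state the two forming bonds stand, on average, at 33% of their change in bond order; under 40% counts as early and over 60% as late, so it is early; the per cent of the stretch measures something else, the place on the way. The path runs in one stage.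

Past the transition state I stay with the same atoms. I take N1 and C4 again, N7 and C9 again. At 100% of the stretch of the path in which the bonds change, the electronic energy at B3LYP-D3(BJ)/def2-SVP in the gas phase is 10.8 kcal/mol below the complex of the two partners, with N1-C4 at 1.61 Å (bond order 0.87), N7-C9 at 1.53 Å (0.95).

At 100% of that stretch the path is not yet at its end: the energy there lies 10.7 kcal/mol above the minimum at the product end of the path. The calculation gives a reaction energy that comes to -21.5 kcal/mol in electronic energy between the minima at the two ends of the path at B3LYP-D3(BJ)/def2-SVP in the gas phase.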